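The bonds to settle in `C[CH:7]1C[C:8]1(C)[CH3:1].N[CH:4]=[O:3]>>C[CH:7](C[C:8](C)=[CH2:1])[CH:4](N)[OH:3]` are C7-C4, H1-O3, C8-C7 and C1-H1. A class here gathers steps in which the same bonds change; in this step a carbon-carbon bond forms, a hydrogen-oxygen bond forms, a carbon-carbon bond breaks, a carbon-hydrogen bond breaks, a carbon-carbon single bond becomes a double bond and a carbon-oxygen double bond becomes a single bond; its fellow members are steps that start from two molecules, from a public data set, recomputed here. For the class it counts which bonds change and which of them share an atom, nothing else in the molecules; no member has more than 10 non-hydrogen atoms.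

Now the partners, as drawn. The hydrocarbon `C[CH:7]1C[C:8]1(C)[CH3:1]` is a cyclopropane: its ring of three carbons is C7, C8 and one unlabelled methylene. C7 carries one methyl group and one hydrogen. C8 carries two methyl groups. C1 is the carbon of one of those methyl groups, and H1 is one of its three hydrogens. The other molecule, `N[CH:4]=[O:3]`, is formamide: C4 carries an amino group and a hydrogen, and has a double bond to O3.

Going through the changes: C8-C7 breaks, which opens the ring between its two substituted carbons. C7-C4 forms, joining that ring carbon to the formamide carbon. C1-H1 breaks and H1-O3 forms, handing H1 from the methyl carbon to the oxygen. C8-C1 rises to a double bond, and C4-O3 drops to a single bond. At the saddle point the reacting atoms C1, H1, O3, C4, C7 and C8 form a ring of six atoms. In `[CH2:1]=[C:8](C)C[CH:7](C)[CH:4](N)[OH:3]` the three-membered ring is gone, C8 is an alkene carbon with C1 as its terminal methylene, and C4 bears an amino group, a hydrogen and a hydroxyl group, with C7 as its new neighbour.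

The geometries come from B3LYP-D3(BJ)/def2-SVP; the barriers, electronic energies in the gas phase, count from the separated molecules. This step's barrier is 69.0 kcal/mol at B3LYP/def2-SVP and 61.4 kcal/mol at B3LYP-D3(BJ)/def2-SVP: it moves by -7.6 kcal/mol. Over 48 steps of the class, computed alike, that change has a median of -7.3 kcal/mol; its middle eight tenths run from -8.4 kcal/mol to -6.2 kcal/mol: this step lies inside that span. With the median of the class added, the barrier at B3LYP/def2-SVP met the one at B3LYP-D3(BJ)/def2-SVP within 1.1 kcal/mol in eight of ten or more of the counted steps; the same sum and allowance serve for a next step computed alike. With nothing added this step's barrier at B3LYP/def2-SVP lies 7.6 kcal/mol from the one at B3LYP-D3(BJ)/def2-SVP; the class's median brings it to 61.7 kcal/mol, which is 0.3 kcal/mol off: within the allowance. This step is itself among the 48 steps counted.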